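What strikes the eye in `Fc1ccccc1[C:1]#[N+:3][S-:6].C1CC1[C:9]#[CH:8]>>Fc1ccccc1-[c:1]1[n:3][s:6][cH:8][c:9]1C1CC1` is a chain of three atoms, C1, N3 and S6, with a triple bond from C1 to N3, a formal positive charge on N3 and a formal negative charge on S6. The other molecule ends in a carbon-carbon triple bond, C9-C8, with a cyclopropyl group on C9 and a hydrogen on C8. A fluorophenyl ring stands on C1, its fluorine ortho to that attachment. C1-C9 and S6-C8 form. The product `Fc1ccccc1-[c:1]1[n:3][s:6][cH:8][c:9]1C1CC1` contains a five-membered ring in which nitrogen and sulfur are neighbours. As drawn, from left to right, this step is a 1,3-dipolar cycloaddition of a nitrile sulfide to an alkyne. Partner A is `Fc1ccccc1[C:1]#[N+:3][S-:6]`, which bears C1, N3 and S6, and partner B is `[CH:8]#[C:9]C1CC1`, which bears C8 and C9.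

The forecaster judged partner A to be a highly reactive dipole. It thought that bending the two linear partners should cost little. The forecaster argued that the new ring should bring a large stabilization, and it concluded that the reaction would release much energy. The transition state should then come early, with both forming bonds still long. The forecaster expected the carbon-carbon contact to be the shorter of the two at that point. The forecaster reasoned that a sulfur bond would be intrinsically longer, and it argued that the diffuse orbitals of sulfur would interact at larger separations. The forecaster inferred a figure for the barrier from these considerations, and it inferred one length for C1-C9 and one for S6-C8.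

The optimised saddle point carries a single imaginary frequency of 392i cm-1. The carbon-carbon contact there comes out with a C1-C9 distance of 2.32 Å at the transition state. The forecast of 2.25 Å for C1-C9 was 0.07 Å too short, which counts as a hit. The sulfur-carbon contact comes out with an S6-C8 distance of 2.66 Å. The forecast of 2.50 Å for S6-C8 was 0.16 Å too short. The path ends with a C1-C9 distance of 1.45 Å at the product end of the path and an S6-C8 distance of 1.72 Å. Of the stretching of the two forming bonds in the imaginary mode, C1-C9 makes up 76%.

Next comes the electronic side of the saddle point. The bond orders are of Wiberg's kind, in the IAO basis and the charges are IAO charges, at B3LYP-D3(BJ)/def2-SVP. The forming bonds show a bond order of 0.23 for C1-C9 at the transition state and a bond order of 0.26 for S6-C8. Of the two drawn triple bonds, the calculation has a bond order of 2.16 for C1-N3 and a bond order of 2.57 for C9-C8. C1-C9 stands at 19% of its change in bond order, and S6-C8 stands at 21% of its change in bond order. On average the two forming bonds stand at 20% of their change in bond order. S6-C8 and C1-C9 are about equally far along at the transition state. Along the path the bonds change in one stage. The blind forecast that the transition state would be early holds: the saddle point is early.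

The charges come next. Partner A has given up 0.04 e of charge at the transition state, and partner B has taken up 0.04 e of charge at the transition state. The sulfur atom carries a charge of -0.09 e on S6 at the reactant end of the path and a charge of 0.05 e on S6 at the transition state. The terminal alkyne carbon carries a charge of -0.24 e on C8 at the reactant end of the path and a charge of -0.22 e on C8 at the transition state. The frontier orbitals of the separate molecules belong beside these charges. Partner A has the HOMO of partner A at -5.8 eV at B3LYP-D3(BJ)/def2-SVP and the LUMO of partner A at -2.1 eV at B3LYP-D3(BJ)/def2-SVP. Partner B has the HOMO of partner B at -6.8 eV at B3LYP-D3(BJ)/def2-SVP and the LUMO of partner B at 0.9 eV at B3LYP-D3(BJ)/def2-SVP. Across the two pairings, the gap from the HOMO of partner A to the LUMO of partner B at B3LYP-D3(BJ)/def2-SVP, 6.7 eV, is larger than the gap from the HOMO of partner B to the LUMO of partner A at B3LYP-D3(BJ)/def2-SVP, 4.7 eV.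

The energies remain. Energies are given in electronic energy at ωB97M-V/def2-TZVP//B3LYP-D3(BJ)/def2-SVP in the gas phase, unless something else is named, and a barrier is counted from the separated molecules. The overall step comes with a -86.2 kcal/mol reaction energy in electronic energy between the separate, relaxed molecules of the two sides at ωB97M-V/def2-TZVP//B3LYP-D3(BJ)/def2-SVP in the gas phase. The height of the saddle point can be split into the cost of deforming each molecule and the return from their contact. The 15.2 kcal/mol of electronic energy to distort partner A, the 9.0 kcal/mol of electronic energy to distort partner B and the electronic interaction energy of -16.5 kcal/mol between them add up to the barrier of 7.7 kcal/mol in electronic energy above the separated molecules at B3LYP-D3(BJ)/def2-SVP in the gas phase. Under the convention stated above, the step carries a barrier in electronic energy above the separated molecules at ωB97M-V/def2-TZVP//B3LYP-D3(BJ)/def2-SVP in the gas phase that comes to 11.4 kcal/mol. The blind forecast of 13.0 kcal/mol for the barrier in electronic energy above the separated molecules at ωB97M-V/def2-TZVP//B3LYP-D3(BJ)/def2-SVP in the gas phase was 1.6 kcal/mol too high, which counts as a hit.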